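`n1(CC)c2ncnc(c2nc1-c1cnc(C)nc1)[NH:3][C@H]1C[CH2:1][N:6]([CH2:2]1)[C:8](=[O:4])[N:7]1CC(OC)[CH2:5]1`

C8-N6 is the bond to watch, joining the carbonyl carbon to the ring nitrogen of a pyrrolidine, and you asked what happens when it turns. Here is the whole molecule: `n1(CC)c2ncnc(c2nc1-c1cnc(C)nc1)[NH:3][C@H]1C[CH2:1][N:6]([CH2:2]1)[C:8](=[O:4])[N:7]1CC(OC)[CH2:5]1`. The motion is a turn around the carbon-nitrogen bond of a urea.

Read outward from that bond. C8 carries O4 and also N7, the nitrogen of an azetidine whose far carbon bears a methoxy group. N6 carries C1 and C2, the ring methylene carbons on either side of it. Beyond C2 sits the ring carbon holding an amino nitrogen; that nitrogen carries H3 and links to a purine bearing an ethyl group and a methylpyrimidine ring. A neural network potential named OrbMol v2 supplied both energies and geometries.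

The drawing leaves several things open. Which of C1 and C2 lies on the side of O4? What happens to the shape at N6 on the way over? Does the other urea bond stay still? How near does H3 come to O4? How much energy does the turn cost?

Start with the ring carbons. C1 and C2 trade places: C1 is on the side of O4 before the turn, C2 after the turn. At the transition state C1 and C2 straddle the carbonyl plane and lean toward O4. The torsion angle O4-C8-N6-C1 is about -5° before the turn, 57° in the transition structure and about 150° after the turn. The dihedral angle O4-C8-N6-C2 reads -58° at the transition state, against about -155° before the turn and about 10° after the turn.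

Now the bond itself. Before the turn C8-N6 is 1.37 Å, at the saddle point 1.44 Å, after the turn 1.38 Å. Before the turn the sum of the three bond angles at N6 is 354°, at the transition state about 325°, after the turn 349°.

Then look across the carbonyl carbon. C8-N7 turns as well on the way. Before the turn the tilt about C8-N7, counted from flat, is about 45°, at the saddle point about 5°, after the turn about 45°. C8-N7 is 1.38 Å before the turn, 1.34 Å at the saddle point and 1.38 Å after the turn.

Finally, follow the amino hydrogen. The distance H3···O4 is 4.2 Å before the turn, 2.2 Å in the transition state and 3.8 Å after the turn. OrbMol v2 was built to copy ωB97M-V with def2-TZVPD.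

Now the energies. The measure is gas-phase electronic energy, from the starting form. The turn costs a barrier of 9.0 kcal/mol. The path began from one starting conformer. The final form faces a barrier of 7.5 kcal/mol for the way back. Counted from the start, the final form is 1.5 kcal/mol higher. Just one of the two ways over the top was calculated.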